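`C[C:5](=O)[C:4](N)(O)[C:8](C)=[CH2:9]`

Take nothing here on trust and start with what is drawn. C4 carries an amino group and a hydroxyl group, and it is bonded to two further carbons. One is C5, the carbonyl carbon of an acetyl group. The other is C8, which bears a methyl group and is doubly bonded to C9, a methylene end. The step as drawn is `C[C:5](=O)[C:4](N)(O)[C:8](C)=[CH2:9]>>C[C:5](=O)[CH2:9]/[C:8](C)=[C:4](\N)O`. In it C9-C5 forms and C4-C5 breaks. C4-C8 rises to a double bond and C9-C8 drops to a single bond. So the acetyl group passes from C4 to C9, and at the transition state the reacting atoms form a ring of four atoms.

What might one make of this from the structures alone? Once C4-C5 stretches, C4 should be stabilised strongly by its amino and hydroxyl groups and by the adjacent alkene. The forecaster reasoned that C4-C5 would lengthen first and that C5 would bind to C9 only after the transition state. The forecaster pictured a path in two stages through a single saddle point, breaking and then forming. The forecaster judged that the transition state would be central, with the old bond largely gone and the new one barely begun. The forecaster concluded that the migration would be demanding, but that the groups on C4 would lower the barrier well below that of an unactivated system.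

Now the calculation. What follows is electronic energy at B3LYP-D3(BJ)/def2-SVP in the gas phase wherever nothing else is named, with each barrier counted from the minimum at the reactant end of the path. The bond orders are of Wiberg's kind, in the IAO basis.

How much of C4-C5 remains at the foot of the stretch, and has C9-C5 any bond order at all? At 4% of the stretch of the path in which the bonds change the electronic energy at B3LYP-D3(BJ)/def2-SVP in the gas phase is 27.8 kcal/mol above the minimum at the reactant end of the path, with C9-C5 at 2.38 Å (bond order 0.10), C4-C5 at 1.58 Å (0.86).

Where does the transition state lie? The transition state comes at 50% of the stretch of the path in which the bonds change. The blind forecast that the transition state would be central holds: judged by how far the bond changes have come, the transition state is central.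

How high does that saddle point stand? The climb comes out as a 57.4 kcal/mol barrier in electronic energy above the minimum at the reactant end of the path at B3LYP-D3(BJ)/def2-SVP in the gas phase. Beside it stands a 58.3 kcal/mol barrier in electronic energy above the minimum at the reactant end of the path at ωB97M-V/def2-TZVP//B3LYP-D3(BJ)/def2-SVP in the gas phase. The blind forecast of 32.0 kcal/mol for the barrier in electronic energy above the minimum at the reactant end of the path at B3LYP-D3(BJ)/def2-SVP in the gas phase was 25.4 kcal/mol too low.

Does C4-C5 really move ahead of C9-C5, or do the two change in step? C9-C5 is half changed at 47% of the stretch of the path in which the bonds change, and C4-C5 is half changed at 52% of that stretch. The blind forecast that C4-C5 would change before C9-C5 along the path stays open: the calculation does not settle it.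

And does the path really divide into stages? The forecast that the path would run in two stages does not hold: the path runs in one stage.

Further on, what is left of C4-C5, and how firm is C9-C5? At 96% of the stretch of the path in which the bonds change the electronic energy at B3LYP-D3(BJ)/def2-SVP in the gas phase is 31.3 kcal/mol above the minimum at the reactant end of the path, with C9-C5 at 1.56 Å (bond order 0.92), C4-C5 at 2.33 Å (0.09). The point at 96% of that stretch is not the path's end: its energy stands 33.8 kcal/mol above the minimum at the product end of the path. The step has a reaction energy of -2.5 kcal/mol in electronic energy between the minima at the two ends of the path at B3LYP-D3(BJ)/def2-SVP in the gas phase.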